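`c1c[n:5][c:4]([N:3]=[N+:1]=[N-:6])o1>>c1c[n:5]2[n:6][n:1][n:3][c:4]2o1`

`CC(C)(C)c1co[c:4]([N:3]=[N+:1]=[N-:6])[n:5]1>>CC(C)(C)c1co[c:4]2[n:3][n:1][n:6][n:5]12`

The pair shown is made of two reactions of a single class: each time, from left to right as drawn, an azide-tetrazole ring closure.

The single change between the two structures is one group: the tert-butyl member carries a tert-butyl group on a ring carbon where the hydrogen member carries a plain hydrogen. On the left-hand side of each reaction stands a five-membered ring of three carbons, one oxygen and one nitrogen, with an open azide chain on the carbon between the oxygen and the nitrogen. That chain runs from C4 through N3 and N1 to N6, with a formal plus charge on N1 and a formal minus charge on N6. On the right-hand side, both formal charges are gone and the open chain has become a ring. The bond changes are the same in both members. N5-N6 forms, tying the end of the chain to the ring nitrogen, and no bond is lost outright. Written with localised double bonds, C4-N3 rises to a double bond, and C4-N5 and N1-N3 each drop to a single bond. The right-hand side is two fused five-membered rings, one of them holding four nitrogens and one carbon. C4 and N5 belong to both rings. The changed group sits, on both sides, on the ring carbon bonded to N5: next to an atom whose bonds change, and two bonds from N6 on the right-hand side.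

What is compared throughout is the electronic reaction energy in the gas phase; a reaction energy is, for both members, the difference between the reactant and the product, each at its lowest located minimum, left-hand side subtracted from right-hand side; which member has the lower, that is the more negative, reaction energy is said only for differences above 1.0 kcal/mol; structures are not part of the comparison: reactants and products are those optimised at B3LYP-D3(BJ)/def2-SVP for both levels.

The hydrogen member's reaction energy at B3LYP/def2-SVP amounts to 16.3 kcal/mol, the tert-butyl member's to 14.4 kcal/mol; the tert-butyl member's reaction energy is the lower of the two, by 1.9 kcal/mol.

At B3LYP-D3(BJ)/def2-SVP the hydrogen member shows a reaction energy of 15.4 kcal/mol, the tert-butyl member one of 12.7 kcal/mol; the two differ by 2.7 kcal/mol, with the tert-butyl member the lower.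

Subtracting the hydrogen member's reaction energy from the tert-butyl member's gives the energy of a formal exchange: the tert-butyl member's reaction forwards, the hydrogen member's backwards.

The shifts from B3LYP/def2-SVP to B3LYP-D3(BJ)/def2-SVP are -0.9 kcal/mol (the hydrogen member) and -1.7 kcal/mol (the tert-butyl member); with its sign, the difference is -1.9 kcal/mol before and -2.7 kcal/mol after the change, 0.8 kcal/mol apart.

Within the class (447 counted pairs from 391 reactions), this change of level shifts a reaction energy by 0.7 kcal/mol and the difference within a pair by 0.1 kcal/mol, median sizes; in eight pairs out of ten the difference changes by at most 0.1 kcal/mol; for the 166 pairs that can be ranked at B3LYP/def2-SVP, the ranking at B3LYP-D3(BJ)/def2-SVP is the same in 159, reversed in none and too close to call in 7; this pair was itself counted for the class.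

If a further pair from the class is to be judged, the difference at B3LYP/def2-SVP serves as the estimate at B3LYP-D3(BJ)/def2-SVP, to within 0.1 kcal/mol eight times out of ten; the ranking is kept in 159 of 166 ranked pairs; single reaction energies are shifted at least twice as much, 0.7 kcal/mol against 0.1 kcal/mol in the median; the accuracy of either level is not what these counts test.

Carried over unchanged, this pair's difference would be off by 0.8 kcal/mol, outside the 0.1 kcal/mol allowed; at B3LYP/def2-SVP as at B3LYP-D3(BJ)/def2-SVP, the lower reaction energy belongs to the tert-butyl member.

How often such an estimate holds was counted on some computed cases of the class; for further cases it may hold less often.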